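`CCC[N+:5]([BH-:9](C)C)=[C:7](C)C`

H9-C7 to make, B9-H9 to break: you can read those two bonds off `CCC[N+:5]([BH-:9](C)C)=[C:7](C)C>>CCC[N:5]([B:9](C)C)[CH:7](C)C`. As drawn, from left to right, this step is a hydride shift from boron to carbon in the Lewis adduct of a borane and an imine. The step starts from the Lewis adduct of the borane and the imine, and the B-N bond stays; the saddle point and the path are computed here for that adduct alone, in the gas phase.

What do you see at the reacting atoms on the left? N5 carries a positive formal charge and B9 a negative one, in a molecule that is neutral overall. N5 bears a propyl group, has a single bond to B9 and has a double bond to C7. B9 has four neighbours: N5, H9 and two methyl groups. And C7? It has three neighbours: N5 and two methyl groups. Now follow the hydrogen. H9 passes from B9 to C7, and you watch C7-N5 drop to a single bond. What stands on the right? A molecule with no formal charges at all. N5 has three single bonds, to the propyl group, to B9 and to C7. B9 is left with three neighbours. C7 has four neighbours, the former H9 among them, and you can now call it the central carbon of an isopropyl group.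

Every barrier is taken from the reactant at its lowest located minimum; the structures are the gas-phase ones throughout, and a solvent model is laid on them in single-point calculations; the level is B3LYP-D3(BJ)/def2-SVP throughout, and the kind of energy is electronic. For this step a barrier of 25.4 kcal/mol in the gas phase stands beside one of 27.7 kcal/mol in a conductor-like polarizable continuum model of acetonitrile: the change of medium shifts the barrier by +2.3 kcal/mol. Taking the 108 counted steps of the class together, the median shift of the barrier is +2.7 kcal/mol; eight of ten lie between +1.9 kcal/mol and +3.3 kcal/mol; this step belongs to those counted and lies within that span. If a further step of this class is in question, add 2.7 kcal/mol to the value in the gas phase, and the result estimates that step's barrier in the conductor-like model of acetonitrile, plus or minus 0.8 kcal/mol (so far does the span reach from its median); the margin is on the shift alone, not on how true the continuum model is. For the step at hand, 25.4 kcal/mol plus 2.7 kcal/mol gives 28.1 kcal/mol; in the conductor-like model of acetonitrile the calculation finds 27.7 kcal/mol; the gap, 0.4 kcal/mol, lies inside the margin; with nothing added the gap would be 2.3 kcal/mol.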